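`C[C:3]1=[C:7](Oc2ccccc2)[CH2:4]O[CH2:5]1>>C[c:3]1[c:7](Oc2ccccc2)[cH:4]o[cH:5]1.[H][H]`

`C[C:3]1=[C:7](c2ccc([N+](=O)[O-])cc2)[CH2:4]O[CH2:5]1>>C[c:3]1[c:7](-c2ccc([N+](=O)[O-])cc2)[cH:4]o[cH:5]1.[H][H]`

One class holds both reactions shown: taken from left to right as drawn, either one is a loss of dihydrogen from a five-membered ring (a 1,4-elimination across the ring).

The phenoxy member and the 4-nitrophenyl member share one core: a five-membered ring of four carbons and one oxygen, with a methyl group on C3. On the left-hand side of each reaction stands a single molecule, a dihydrofuran, in which C3 and C7 are joined by a double bond and C4 and C5 are methylene carbons, each bonded to the ring oxygen. On the right-hand side stand two molecules, a furan and dihydrogen.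

The bond changes are the same in both members. H4-C4 breaks and C5-H5 breaks, one hydrogen leaving each methylene carbon, and the new bond H4-H5 forms. In a Kekulé drawing of the furan ring, C7-C3 drops to a single bond. In that drawing C4-C7 rises to a double bond, and C3-C5 rises to a double bond.

The one group that is changed stands on C7 on both sides of each reaction. In the phenoxy member, an oxygen atom links C7 to a phenyl ring. In the 4-nitrophenyl member, a carbon of a benzene ring is bonded directly to C7, and the nitro group sits on the ring carbon para to that one. C7 is itself an atom whose bonds change. It is bonded to C4, which carries H4 on the left-hand side, and C3 separates it from C5.

Both reaction energies are defined alike: the difference between the separate, relaxed molecules of the two sides, with the left-hand side subtracted; a difference of 1.0 kcal/mol or less is too close to call; above that, the lower reaction energy is the more negative or less positive one; the level B3LYP-D3(BJ)/def2-SVP and the gas phase are common to the four reaction energies; reactants and products keep the structures optimised at B3LYP-D3(BJ)/def2-SVP, where their harmonic frequencies are computed as well; in the free energies the temperature is 298.15 K and each molecule is an ideal gas at 1 atm; where one molecule becomes two, vibration is traded for the free motion of a further molecule, and the entropy so gained puts the reaction energy in free energy below the electronic one.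

In electronic energy the reaction energy of the phenoxy member is 15.5 kcal/mol and that of the 4-nitrophenyl member 14.1 kcal/mol: a difference of 1.4 kcal/mol, and the 4-nitrophenyl member lies lower.

The phenoxy member's reaction energy in free energy amounts to 1.5 kcal/mol, the 4-nitrophenyl member's to 0.1 kcal/mol; the 4-nitrophenyl member's reaction energy is the lower of the two, by 1.4 kcal/mol.

The 4-nitrophenyl member's reaction energy less the phenoxy member's equals the energy of an exchange on paper, in which the 4-nitrophenyl member's reaction runs forwards and the phenoxy member's backwards.

The step from electronic energy to free energy changes the reaction energy of the phenoxy member by -14.0 kcal/mol and that of the 4-nitrophenyl member by -14.0 kcal/mol; the difference is -1.4 kcal/mol both times: unchanged to the tenth.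

For 213 pairs from 178 reactions of the class, signs aside, the median is 14.7 kcal/mol for a reaction energy's shift and 0.2 kcal/mol for a difference's change, and 0.4 kcal/mol bounds the change in eight pairs out of ten; for the 88 pairs that can be ranked in electronic energy, the ranking in free energy is the same in 74, reversed in none and too close to call in 14; this pair was itself counted.

In the case of one more pair from this class, take the difference in free energy to be its value in electronic energy: within 0.4 kcal/mol of that value eight times out of ten; in 74 of the 88 ranked pairs the lower member stays the same; one reaction energy alone shifts by 14.7 kcal/mol in the median, at least double the 0.2 kcal/mol of a difference; the counts compare one setting with the other and give no verdict on the harmonic treatment.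

The rule holds exactly here: the difference is the same to the tenth at both settings; the ranking is the same both times: the 4-nitrophenyl member lies lower in electronic energy and in free energy.

How often such an estimate holds was counted on some computed cases of the class; for further cases it may hold less often.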